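`[C-:4]#[O+:1].C[C:9](=O)[N:6]=C=O`

C4-C9 has to form, C4-N6 has to form and C9-N6 has to break in the reaction `[C-:4]#[O+:1].C[C:9](=O)[N:6]=C=O>>C[C:9](=O)[C:4](=[O:1])[N:6]=C=O`. A carbon-carbon bond forms, a carbon-nitrogen bond forms, a carbon-nitrogen bond breaks and a carbon-oxygen triple bond becomes a double bond: this pattern the step shares with the other members of its class, steps that start from two molecules, all from a public data set, all recomputed alike. In the steps of one class the same bonds change and the same ones share an atom; the members have at most 10 non-hydrogen atoms. Carbon monoxide, `[C-:4]#[O+:1]`, is the two-atom partner: C4 carries the formal negative charge, O1 the formal positive charge, and a triple bond joins them. Acetyl isocyanate, `C[C:9](=O)[N:6]=C=O`, is the other partner: C9 is a carbonyl carbon bearing a methyl group and a doubly bonded oxygen, and its third bond runs to N6. N6 is doubly bonded on its other side to the central carbon of the isocyanate group, and that carbon is doubly bonded to a terminal oxygen. C4 inserts between C9 and N6 in the same step, and C4-O1 drops to a double bond. At the saddle point C4, C9 and N6 make up a three-membered ring, and O1 lies outside it. New in the product `C[C:9](=O)[C:4](=[O:1])[N:6]=C=O` is a carbonyl group at C4, with O1 doubly bonded; C4 bears C9 on one side and N6 on the other, which places two carbonyl groups on adjacent carbons. Barriers from the separated molecules, in electronic energy, in the gas phase, on geometries optimised at B3LYP-D3(BJ)/def2-SVP. This step's barrier is 50.9 kcal/mol at M06-2X/def2-TZVP and 51.1 kcal/mol at ωB97M-V/def2-TZVP: it moves by +0.2 kcal/mol. That move has a median of +0.5 kcal/mol in its class (68 steps computed alike) and runs from -0.4 kcal/mol to +1.3 kcal/mol in eight of ten: this step lies inside that span. In the median the class hardly moves, by +0.5 kcal/mol: what matters is the allowance; the barrier at ωB97M-V/def2-TZVP of a next step computed alike is estimated by its barrier at M06-2X/def2-TZVP with the class's median added, give or take 0.9 kcal/mol: it held in eight of ten or more of these steps. If nothing is added, this step's barrier at M06-2X/def2-TZVP is 0.2 kcal/mol off the one at ωB97M-V/def2-TZVP; once the median is added the distance is 0.3 kcal/mol (the sum: 51.4 kcal/mol): within the allowance; here the barrier at M06-2X/def2-TZVP taken as it is lies nearer than the sum. This step belongs to the 68 steps counted.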